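`N#CC[N:5]=[N+:7]=[N-:8].Cc1ccc(C[C:1]#[CH:9])cc1`

How does this azide join this alkyne, and how high is the climb on the way there?

Let us start with the bonds. The two to be made are N5-C1 and N8-C9, in the reaction `N#CC[N:5]=[N+:7]=[N-:8].Cc1ccc(C[C:1]#[CH:9])cc1>>Cc1ccc(C[c:1]2[n:5](CC#N)[n:7][n:8][cH:9]2)cc1`, and nothing is drawn as broken outright. The step drawn here, read from left to right, is a 1,3-dipolar cycloaddition of an azide to an alkyne.

Take the two partners in turn. In the azide, N5 carries a methylene group that bears the cyano group, and the chain runs on from N5 through N7 to the end atom N8. N7 carries the formal positive charge and N8 the formal negative charge. In the alkyne, C9 is the terminal carbon with its hydrogen, and C1 carries a methylene group joined to the benzene ring with the methyl group on it. C1-C9 is the triple bond of the alkyne on the left, and N5-N7 and N7-N8 are the double bonds of the azide chain.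

Now read the right side. N5 is joined to C1 and N8 is joined to C9, so each end of the azide chain has found one alkyne carbon. The drawn product holds a new ring of five atoms. C1-C9, N5-N7 and N7-N8 each stand in that ring. The hydrogen on C9 stays on C9, the methylene group on N5 keeps its cyano group, and the methylene group on C1 keeps its benzene ring.

To follow this along the path we need two conventions. Unless something else is named, an energy here is an electronic energy at B3LYP-D3(BJ)/def2-SVP in the gas phase and a barrier is counted from the complex of the two partners. By bond order is meant the Wiberg bond order in the IAO basis.

Now walk along the path with your eye on the distances N5-C1 and N8-C9. At 2% of the stretch of the path in which the bonds change, the electronic energy at B3LYP-D3(BJ)/def2-SVP in the gas phase is 11.3 kcal/mol above the complex of the two partners, with N5-C1 at 2.53 Å (bond order 0.06), N8-C9 at 2.46 Å (0.08).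

Where on the way does the transition state lie? The transition state comes at 30% of the stretch of the path in which the bonds change. And how far have the bond changes come there? Judged by how far the bond changes have come at the transition state, 23% on average (under 40% early, over 60% late), the transition state is early; the per cent of the stretch says where it lies on the way, which is another measure. How high is the transition state? The calculation finds a barrier that comes to 18.0 kcal/mol in electronic energy above the complex of the two partners at B3LYP-D3(BJ)/def2-SVP in the gas phase. Beside it stands a barrier that comes to 23.5 kcal/mol in electronic energy above the complex of the two partners at ωB97M-V/def2-TZVP//B3LYP-D3(BJ)/def2-SVP in the gas phase. Along the path the bonds change in one stage.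

Then look again at N5-C1 and N8-C9, the two bonds that the new ring needs. At 98% of the stretch of the path in which the bonds change, the electronic energy at B3LYP-D3(BJ)/def2-SVP in the gas phase is 52.0 kcal/mol below the complex of the two partners, with N5-C1 at 1.50 Å (bond order 1.13), N8-C9 at 1.38 Å (1.28). From the point at 98% of that stretch the energy has 15.8 kcal/mol yet to fall to the minimum at the product end of the path. The calculation gives a -67.8 kcal/mol reaction energy in electronic energy between the minima at the two ends of the path at B3LYP-D3(BJ)/def2-SVP in the gas phase.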